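`CC[C@@:7]1(c2ccc(Cl)cc2)[CH2:8][C:6](=O)[O:1]1`

Breaking C8-C6 and C7-O1 is one way to take this molecule apart; breaking C8-C7 and O1-C6 is the other. Note to self: the reactant `CC[C@@]1(c2ccc(Cl)cc2)CC(=O)O1` is a four-membered ring with one oxygen in it. Labelled, that is `CC[C@@:7]1(c2ccc(Cl)cc2)[CH2:8][C:6](=O)[O:1]1`: O1 is bonded to C6 and C7, C6 carries the carbonyl oxygen, C8 is the methylene between C6 and C7, and C7 carries the ethyl group and the chlorophenyl ring.

The loss of carbon dioxide path runs `CC[C@@:7]1(c2ccc(Cl)cc2)[CH2:8][C:6](=O)[O:1]1>>CC[C:7](c1ccc(Cl)cc1)=[CH2:8].O=[C:6]=[O:1]`. Here C8-C6 breaks and C7-O1 breaks; C8-C7 rises to a double bond and O1-C6 rises to a double bond. C6 ends up with both oxygens. The two products are the alkene `C=C(CC)c1ccc(Cl)cc1` and `O=C=O`.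

The loss of a ketene path runs `CC[C@@:7]1(c2ccc(Cl)cc2)[CH2:8][C:6](=O)[O:1]1>>CC[C:7](c1ccc(Cl)cc1)=[O:1].O=[C:6]=[CH2:8]`. Here C8-C7 breaks and O1-C6 breaks; C8-C6 rises to a double bond and C7-O1 rises to a double bond. Now the products are the ketone `CC[C:7](=[O:1])c1ccc(Cl)cc1` and the ketene `[CH2:8]=[C:6]=O`, with O1 ending up on C7 and C8 on C6. The same four ring bonds swap roles: whatever breaks on one path gains double-bond character on the other.

Open questions, then. How stretched are the breaking bonds at each transition state, and how far along are they? Which barrier comes out smaller, and by how much? Where do the separated products lie relative to the reactant? On each path, which breaking bond runs in front, and how evenly do the two move?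

For the progress figures below, the bond orders are of Wiberg's kind, in the IAO basis, at B3LYP-D3(BJ)/def2-SVP.

Take the loss of carbon dioxide path. The calculation finds lengths of 1.70 Å for C8-C6 and 2.29 Å for C7-O1 at the transition state of the loss of carbon dioxide path. On average the two breaking bonds stand at 57% of their change in bond order.

Now the loss of a ketene path, where the other pair of ring bonds breaks. The optimised structure has lengths of 2.43 Å for C8-C7 and 1.60 Å for O1-C6 at the transition state of the loss of a ketene path. On average the two breaking bonds stand at 56% of their change in bond order.

Now the energies. Both paths start from the one reactant. What follows is electronic energy at ωB97M-V/def2-TZVP on geometries from B3LYP-D3(BJ)/def2-SVP in the gas phase wherever nothing else is named, with each barrier counted from the reactant at its lowest located minimum. Setting the two transition states side by side, from the loss of a ketene path to the loss of carbon dioxide path the barrier in electronic energy above the reactant at its lowest located minimum at ωB97M-V/def2-TZVP//B3LYP-D3(BJ)/def2-SVP in the gas phase goes down by 16.3 kcal/mol, from 54.8 kcal/mol to 38.5 kcal/mol. In the calculation, the loss of carbon dioxide path is favoured over the loss of a ketene path, of the paths computed.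

Where do the separated products lie? The reaction energy in electronic energy between the separate, relaxed molecules of the two sides at ωB97M-V/def2-TZVP//B3LYP-D3(BJ)/def2-SVP in the gas phase on the loss of carbon dioxide path, -6.2 kcal/mol, is lower than that on the loss of a ketene path, 27.1 kcal/mol.

Next, what separates the two transition states, one question at a time. How much of the breaking has happened on each path? The mean share of their change in bond order that the two breaking bonds have made at the transition state of the loss of a ketene path, 56%, and that at the transition state of the loss of carbon dioxide path, 57%, are about the same. How evenly do the two bond changes run? The synchronicity at the transition state of the loss of a ketene path, 0.73, is larger than that at the transition state of the loss of carbon dioxide path, 0.52. Which bond trails on each path? At the transition state of the loss of carbon dioxide path, C8-C6 is less advanced than C7-O1, and at the transition state of the loss of a ketene path, O1-C6 is less advanced than C8-C7. Where along each path does the transition state stand? The transition state is central in both paths.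

Finally, the pair of barriers at the level of the geometries themselves: the barrier in electronic energy above the reactant at its lowest located minimum at B3LYP-D3(BJ)/def2-SVP in the gas phase on the loss of carbon dioxide path, 31.6 kcal/mol, is lower than that on the loss of a ketene path, 47.8 kcal/mol.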